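`C[C:8]#[N+:1][CH2-:5].C/[CH:2]=[CH:6]\C(F)(F)F>>C[C:8]1=[N:1][CH2:5][C@H:2](C)[C@@H:6]1C(F)(F)F`

`C[C:8]#[N+:1][CH2-:5].C/[CH:2]=[CH:6]\[N+](=O)[O-]>>C[C:8]1=[N:1][CH2:5][C@H:2](C)[C@@H:6]1[N+](=O)[O-]`

The pair shown is made of two reactions of a single class: from left to right as drawn, a 1,3-dipolar cycloaddition of a nitrile ylide to an alkene each time.

The trifluoromethyl member and the nitro member share one molecule on the left-hand side: the nitrile ylide, in which N1 stands between C8, the carbon that carries a methyl group, and C5, the methylene end. The other molecule on the left is in each case an alkene, with its double bond between C2 and C6 and a methyl group on C2. On the right-hand side of each member stands one molecule, built around a five-membered ring of four carbons and one nitrogen. Two bonds exist there that the left-hand side lacks: C8-C6 forms, and C5-C2 forms. C6-C2 drops to a single bond. The carbon-nitrogen triple bond of the ylide appears in the ring as a carbon-nitrogen double bond, and the formal charges of the ylide are gone.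

One group separates the two members, and it stands on C6: a trifluoromethyl group, bound through its carbon, in the trifluoromethyl member, and a nitro group, bound through its nitrogen, in the nitro member. That group therefore sits on an atom whose bonds change. On the left C6 is an alkene carbon; on the right it is a ring carbon bonded to both C8 and C2.

The same structures, optimised at B3LYP-D3(BJ)/def2-SVP, are used for both kinds of energy, and the harmonic frequencies come from that level; neither the level nor the medium changes: each number is a reaction energy at B3LYP-D3(BJ)/def2-SVP in the gas phase; two reaction energies within 1.0 kcal/mol of each other are too close to call; otherwise the more negative one is named as the lower; both reaction energies are defined alike: the difference between the separate, relaxed molecules of the two sides, with the left-hand side subtracted; each free energy is that of ideal gases at 1 atm and 298.15 K; a product that is one molecule has less free motion than the two reactants had, and only the free energy counts that loss of entropy.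

The reaction energies in electronic energy are -73.7 kcal/mol (the trifluoromethyl member) and -72.6 kcal/mol (the nitro member); the trifluoromethyl member's reaction energy is the lower of the two, by 1.1 kcal/mol.

In free energy, -52.5 kcal/mol is computed as the reaction energy of the trifluoromethyl member, -52.4 kcal/mol as that of the nitro member, 0.1 kcal/mol from each other: no lower member is named.

Subtracting the trifluoromethyl member's reaction energy from the nitro member's gives the energy of a formal exchange: the nitro member's reaction forwards, the trifluoromethyl member's backwards.

The trifluoromethyl member's reaction energy shifts by +21.2 kcal/mol between electronic energy and free energy; the nitro member's shifts by +20.2 kcal/mol; the difference was +1.1 kcal/mol and becomes +0.1 kcal/mol: a change of 1.0 kcal/mol.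

For 149 pairs from 176 reactions of the class, one reaction energy shifts by 19.3 kcal/mol and a pair's difference by 0.6 kcal/mol (median sizes); in eight pairs out of ten the difference changes by 1.0 kcal/mol at most; a lower member is named in electronic energy in 115 pairs; in free energy that member stays lower in 103, gives way in none, and the call is too close in 12; this pair was itself counted.

If a further pair from the class is to be judged, carry the difference in electronic energy over unchanged; eight times out of ten the difference in free energy lies within 1.0 kcal/mol of that; in 103 of the 115 ranked pairs the lower member stays the same; for a single reaction energy the median shift is 19.3 kcal/mol, two times the difference's 0.6 kcal/mol or more; what is measured is the change of the kind of energy, not the error of the harmonic treatment.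

This pair's own difference changes by 1.0 kcal/mol between the two settings, within the rule's 1.0 kcal/mol; the trifluoromethyl member lies lower in electronic energy, while in free energy no lower member can be named.

How often such an estimate holds was counted on some computed cases of the class; for further cases it may hold less often.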